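`C[SiH2:2][CH2:7][CH:8](F)[F:9]`

Start with what the drawing fixes. Si2 carries a methyl group and two hydrogens and is bonded to the methylene carbon C7. Next to C7 stands C8, which bears one hydrogen and two fluorines, one of them F9. The step as drawn is `C[SiH2:2][CH2:7][CH:8](F)[F:9]>>C[SiH2:2][F:9].F[CH:8]=[CH2:7]`. Si2-F9 forms, while Si2-C7 and C8-F9 break, and C7-C8 rises to a double bond. The step drawn here, read from left to right, is a four-centre beta-elimination of a 2-substituted ethylsilane.

What could a reader expect from those structures alone? The forecaster reasoned that silicon would form a bond to fluorine much stronger than the silicon-carbon bond given up. It reasoned that the new carbon-carbon pi bond would partly repay the lost carbon-fluorine bond. The forecaster concluded that the reaction should be clearly exothermic. The forecaster pictured a cyclic transition state with Si2, C7, C8 and F9 at its corners. It thought such a ring would be costly. It reasoned that the strong carbon-fluorine bond would resist breaking, with no solvent or acid to help fluoride leave. It expected silicon to pay back part of that cost by accepting the fluorine. The forecaster judged the barrier from the balance of these costs.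

How high is the climb, and in which energy? What follows is electronic energy at ωB97M-V/def2-TZVP on geometries from B3LYP-D3(BJ)/def2-SVP in the gas phase, with each barrier counted from the reactant at its lowest located minimum, wherever nothing else is named. The calculation gives a 38.3 kcal/mol barrier in electronic energy above the reactant at its lowest located minimum at ωB97M-V/def2-TZVP//B3LYP-D3(BJ)/def2-SVP in the gas phase. The blind forecast of 38.0 kcal/mol for the barrier in electronic energy above the reactant at its lowest located minimum at ωB97M-V/def2-TZVP//B3LYP-D3(BJ)/def2-SVP in the gas phase turned out 0.3 kcal/mol too low, which counts as a hit.

That figure is for the bare electronic energy. What happens once vibrations enter? Next in line stands a 36.5 kcal/mol barrier in electronic energy with zero-point energy above the reactant at its lowest located minimum at ωB97M-V/def2-TZVP//B3LYP-D3(BJ)/def2-SVP in the gas phase. The enthalpy counterpart is a 36.5 kcal/mol barrier in enthalpy above the reactant at its lowest located minimum at ωB97M-V/def2-TZVP//B3LYP-D3(BJ)/def2-SVP in the gas phase.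

The free energy of activation is the difference in free energy between the saddle point and the reactant, the quantity a rate constant depends on. Does its value hang on how it is counted? The harmonic treatment yields a 36.7 kcal/mol barrier in free energy (harmonic, 1 atm) above the reactant at its lowest located minimum at ωB97M-V/def2-TZVP//B3LYP-D3(BJ)/def2-SVP in the gas phase. The other standard state brings a 36.7 kcal/mol barrier in free energy (harmonic, 1 M) above the reactant at its lowest located minimum at ωB97M-V/def2-TZVP//B3LYP-D3(BJ)/def2-SVP in the gas phase. With the low modes after Grimme comes a 36.7 kcal/mol barrier in free energy (low modes after Grimme, 1 atm) above the reactant at its lowest located minimum at ωB97M-V/def2-TZVP//B3LYP-D3(BJ)/def2-SVP in the gas phase. In that treatment the other standard state gives a 36.7 kcal/mol barrier in free energy (low modes after Grimme, 1 M) above the reactant at its lowest located minimum at ωB97M-V/def2-TZVP//B3LYP-D3(BJ)/def2-SVP in the gas phase.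

Do these heights depend on the functional and the basis set? One set of structures, the saddle point and the minima on both sides as optimised at B3LYP-D3(BJ)/def2-SVP, gives a barrier in electronic energy above the reactant at its lowest located minimum in the gas phase of 41.0 kcal/mol at B3LYP-D3(BJ)/def2-SVP, 39.3 kcal/mol at B3LYP-D3(BJ)/6-31G(d), 44.6 kcal/mol at ωB97X-D/def2-SVP, 40.8 kcal/mol at ωB97X-D/def2-TZVP and 38.3 kcal/mol at ωB97M-V/def2-TZVP. What does each change amount to, one level at a time? With B3LYP-D3(BJ)/def2-SVP as the reference, B3LYP-D3(BJ)/6-31G(d)//B3LYP-D3(BJ)/def2-SVP gives a barrier, counted from the reactant at its lowest located minimum, that is 1.7 kcal/mol lower, in electronic energy in the gas phase. Next, with B3LYP-D3(BJ)/def2-SVP as the reference, ωB97X-D/def2-SVP//B3LYP-D3(BJ)/def2-SVP gives a barrier, counted from the reactant at its lowest located minimum, that is 3.6 kcal/mol higher, in electronic energy in the gas phase. And with B3LYP-D3(BJ)/def2-SVP as the reference, ωB97X-D/def2-TZVP//B3LYP-D3(BJ)/def2-SVP moves the barrier, counted from the reactant at its lowest located minimum, by no more than 0.2 kcal/mol, in electronic energy in the gas phase: the two values count as about the same.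

What does a surrounding continuum do to the climb? Going from the gas phase to a conductor-like polarizable continuum model of acetonitrile at B3LYP-D3(BJ)/def2-SVP, in electronic energy, lowers the barrier, counted from the reactant at its lowest located minimum, by 2.3 kcal/mol, and going from the gas phase to the SMD (solvation model based on density) continuum model of acetonitrile at B3LYP-D3(BJ)/def2-SVP, in electronic energy, lowers the barrier, counted from the reactant at its lowest located minimum, by 2.3 kcal/mol. In the second solvent, going from the gas phase to a conductor-like polarizable continuum model of toluene at B3LYP-D3(BJ)/def2-SVP, in electronic energy, lowers the barrier, counted from the reactant at its lowest located minimum, by 1.3 kcal/mol, and going from the gas phase to the SMD (solvation model based on density) continuum model of toluene at B3LYP-D3(BJ)/def2-SVP, in electronic energy, moves the barrier, counted from the reactant at its lowest located minimum, by 0.9 kcal/mol: the two values count as about the same.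

Where does the step lead? The step has a reaction energy that comes to -9.7 kcal/mol in electronic energy between the minima at the two ends of the path at ωB97M-V/def2-TZVP//B3LYP-D3(BJ)/def2-SVP in the gas phase. The path also has a reaction energy that comes to -5.8 kcal/mol in electronic energy between the minima at the two ends of the path at B3LYP-D3(BJ)/def2-SVP in the gas phase. Separation brings a reaction energy that comes to -6.9 kcal/mol in electronic energy between the separate, relaxed molecules of the two sides at ωB97M-V/def2-TZVP//B3LYP-D3(BJ)/def2-SVP in the gas phase. For the balance of the two sides, the blind forecast of -25.0 kcal/mol for the reaction energy in electronic energy between the separate, relaxed molecules of the two sides at ωB97M-V/def2-TZVP//B3LYP-D3(BJ)/def2-SVP in the gas phase turned out 18.1 kcal/mol too low.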